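Let us put the step on the board: `[N-:5]=[N+:6]=[O:3].C[C:8](C1CCCC1)=[CH2:9]>>C[C@:8]1(C2CCCC2)[N:5]=[N:6][O:3][CH2:9]1`. Two bonds have to be made, O3-C9 and N5-C8. Nothing comes apart entirely, but two bonds give up their double character in the drawing: C9-C8 drops to a single bond, and O3-N6 drops to a single bond. The step drawn here, read from left to right, is a 1,3-dipolar cycloaddition of nitrous oxide to an alkene.

Now we read the two molecules atom by atom. In `[N-:5]=[N+:6]=[O:3]` we have a chain of three atoms, with N6 in the middle carrying the formal positive charge, N5 at one end carrying the formal negative charge, and O3 at the other end. In `C[C:8](C1CCCC1)=[CH2:9]` the double bond joins C8 and C9. C9 is a methylene end, and C8 carries a methyl group and a cyclopentyl ring.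

We write the other side underneath: `C[C@:8]1(C2CCCC2)[N:5]=[N:6][O:3][CH2:9]1`. Here O3, N6, N5, C8 and C9 stand in a ring of five atoms, and the formal charges are gone. O3 now has two single bonds, one to N6 and one to C9. C9 sits between O3 and C8 and keeps its two hydrogens. C8 carries N5, C9, the methyl group and the cyclopentyl ring.

Let us agree on terms as we start along the path: unless something else is named, barriers are counted from the complex of the two partners and given in electronic energy, in the gas phase, at B3LYP-D3(BJ)/def2-SVP. For the bonds, the bond orders are of Wiberg's kind, in the IAO basis.

How far apart do O3 and C9 stand, and N5 and C8, near the start of the stretch we are following? The point at 3% of the stretch of the path in which the bonds change has an electronic energy at B3LYP-D3(BJ)/def2-SVP in the gas phase of 15.4 kcal/mol above the complex of the two partners, with 2.45 Å for O3-C9 (bond order 0.05), 2.44 Å for N5-C8 (0.06).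

Where does the transition state lie? The transition state is reached at 45% of the stretch of the path in which the bonds change.

How high is the barrier? The calculation gives a barrier that comes to 27.5 kcal/mol in electronic energy above the complex of the two partners at B3LYP-D3(BJ)/def2-SVP in the gas phase. Beside it we write a barrier that comes to 31.7 kcal/mol in electronic energy above the complex of the two partners at ωB97M-V/def2-TZVP//B3LYP-D3(BJ)/def2-SVP in the gas phase.

How far have the bond changes come at the transition state? Judged by how far the bond changes have come at the transition state, 40% on average (under 40% early, over 60% late), the transition state is central; the per cent of the stretch says where it lies on the way, which is another measure. Along the path the bonds change in one stage.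

We turn again to O3-C9 and N5-C8, and to the lengths and bond orders they show on the far side of the transition state. The point at 49% of the stretch of the path in which the bonds change has an electronic energy at B3LYP-D3(BJ)/def2-SVP in the gas phase of 27.2 kcal/mol above the complex of the two partners, with 2.03 Å for O3-C9 (bond order 0.40), 2.00 Å for N5-C8 (0.46).

From the point at 49% of that stretch the energy has 32.7 kcal/mol yet to fall to the minimum at the product end of the path. The step has a reaction energy that comes to -5.5 kcal/mol in electronic energy between the minima at the two ends of the path at B3LYP-D3(BJ)/def2-SVP in the gas phase.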